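`COC(OC)[C:5](=[O:9])[CH:10]=[C:8]=[O:7].FC(F)(F)[CH:3]=[O:1]>>COC(OC)[C:5]1=[CH:10][C:8](=[O:7])[O:1][C@H:3](C(F)(F)F)[O:9]1`

`COC(OC)[C:5](=[O:9])[CH:10]=[C:8]=[O:7].C[CH:3]=[O:1]>>COC(OC)[C:5]1=[CH:10][C:8](=[O:7])[O:1][C@@H:3](C)[O:9]1`

The two reactions drawn here belong to one class: read from left to right, each is a [4+2] cycloaddition of an alpha-oxoketene with a carbonyl compound to a 1,3-dioxin-4-one.

Both the trifluoromethyl member and the methyl member start from one and the same ketene. Its ketene carbon C8 carries O7 and is doubly bonded to C10, a carbon with one hydrogen. C10 is joined to the ketone carbon C5, which bears O9 and a dimethoxymethyl group. The chain O9, C5, C10, C8 is the part of this molecule that enters the ring, and the dimethoxymethyl group stands outside that chain. The second molecule in each reaction is an aldehyde, whose carbonyl carbon C3 is doubly bonded to O1 and carries one hydrogen. In both members two bonds form: O9-C3 and C8-O1. No atom leaves either reaction, and each product holds every atom of its two reactants. C5-C10 rises to a double bond, while O9-C5, C10-C8 and C3-O1 each drop to a single bond. The one group that differs stands on C3: the aldehyde is trifluoroacetaldehyde in the trifluoromethyl member and acetaldehyde in the methyl member. That group sits directly on an atom that gains a bond. Each product is a six-membered ring of two oxygen atoms and four carbon atoms. In it, C3 lies between O1 and O9 and carries its hydrogen and the varied group, O7 is the carbonyl oxygen on C8, and the dimethoxymethyl group stands on C5.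

Electronic energy and the gas phase apply to every barrier here; no structure is optimised anew for either level: the geometries are those of B3LYP-D3(BJ)/def2-SVP; two barriers that lie 1.0 kcal/mol or less apart count as too close to call; a barrier means, for both members, the height above the separated molecules.

At M06-2X/def2-TZVP one finds a barrier of 3.9 kcal/mol for the trifluoromethyl member and of 5.9 kcal/mol for the methyl member; between the two lies a gap of 2.0 kcal/mol, the trifluoromethyl member being the lower.

At ωB97M-V/def2-TZVP the barrier is 2.7 kcal/mol for the trifluoromethyl member and 5.0 kcal/mol for the methyl member: the trifluoromethyl member has the lower barrier, by 2.3 kcal/mol.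

Set against M06-2X/def2-TZVP, ωB97M-V/def2-TZVP moves the trifluoromethyl member's barrier by -1.2 kcal/mol and the methyl member's by -0.9 kcal/mol: the gap (the methyl member's barrier less the trifluoromethyl member's) goes from +2.0 kcal/mol to +2.3 kcal/mol and so moves by 0.3 kcal/mol.

For the 628 pairs counted in this class, which 377 reactions make up, the same change of level moves a barrier by 1.3 kcal/mol in the median and a pair's gap by 0.3 kcal/mol, sizes without sign; eight of ten gaps move by 0.6 kcal/mol or less; where the gap is called at M06-2X/def2-TZVP, in 302 pairs, the order holds at ωB97M-V/def2-TZVP in 245, turns in none and is too close to call in 57; this pair is one of those counted.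

If a further pair of this class is in question, carry the gap over from M06-2X/def2-TZVP to ωB97M-V/def2-TZVP unchanged and allow 0.6 kcal/mol, which covers eight cases of ten; against a gap's 0.3 kcal/mol, a barrier's own median move is 1.3 kcal/mol: twice as much or more; the 0.6 kcal/mol comes from the spread of the gaps' moves and says nothing of the error of either level.

Here the gap moves by 0.3 kcal/mol, which is within the allowance of 0.6 kcal/mol; the trifluoromethyl member has the lower barrier at M06-2X/def2-TZVP and at ωB97M-V/def2-TZVP alike: the order holds.

How often such an estimate holds was counted on some computed cases of the class; for further cases it may hold less often.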